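The forecaster thought at once of a hydroxyl group hopping from one carbon to its neighbour. I keep that thought in view and go to the drawing myself.

The reactant is `C/C(=N\O)C(C)(N)O`. With labels it reads `C/[C:7](=[N:1]\O)[C:2](C)(N)[OH:4]`. C7 is the oxime carbon. It carries a methyl group and is doubly bonded to N1, and N1 bears its own hydroxyl group. C2 sits next to C7. It holds a methyl group, an amino group and the hydroxyl oxygen O4. The product is `C[C:2]1(N)[N:1](O)[C:7]1(C)[OH:4]`. There C7, N1 and C2 make up a ring of three atoms. I list what has to change. C2-O4 breaks. C7-O4 forms. C2-N1 forms. C7-N1 drops to a single bond. I accept that list and move on.

Now the forecaster's line of thought, kept short. The forecaster reasoned that swapping one carbon-oxygen bond for another should cost about nothing. It reasoned that the price would lie in trading the carbon-nitrogen double bond for a single bond inside a small ring. The forecaster judged that the amino group could support positive character on C2 while O4 departs. It thought that nothing would support the negative character on an oxygen bridging two carbons. The forecaster concluded that the product should lie above the reactant in energy. From that it inferred a late transition state, with the ring expected to be close to closed. It pictured O4 closer to C7 than to C2, so the departing bond would be the longer of the two. The forecaster expected a very large barrier, since no catalyst would help.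

I turn to the calculation, geometry before anything else. The reacting atoms C2, O4, C7 and N1 form a ring of four atoms at the saddle point. I ask where O4 sits. I start with its new partner, and the optimised structure has C7-O4 measuring 1.72 Å at the transition state. On this distance, the forecast of 1.85 Å for C7-O4 is 0.13 Å longer than the calculated value and counts as a hit. For scale, the finished bond is C7-O4 measuring 1.40 Å at the product end of the path. Next the old partner. The bond starts as C2-O4 measuring 1.44 Å at the reactant end of the path. At the saddle point I find C2-O4 measuring 2.24 Å at the transition state. The forecast of 2.05 Å for C2-O4 is 0.19 Å shorter than the calculated value. The ring-closing contact is left, and it shows up as C2-N1 measuring 2.28 Å.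

Distances are one thing. I also want to know how far each bond has come. A convention is needed here: the bond orders are of Wiberg's kind, in the IAO basis and the charges are IAO charges, at B3LYP-D3(BJ)/def2-SVP. For the departing bond, C2-O4 has made 85% of its change in bond order at the transition state. For the new bond to oxygen, C7-O4 has made 50% of its change in bond order. For the ring closure, C2-N1 has made 10% of its change in bond order. That ring is further from closed than the forecaster expected. The old double bond appears as C7-N1 with a bond order of 1.37. The charge on the moving oxygen interests me too. I read a charge of -0.56 e on O4 at the reactant end of the path and a charge of -0.70 e on O4 at the transition state. What does the molecule do as it crosses the top? The saddle point has a single imaginary frequency of 411i cm-1. Within that motion, of the stretching of the three forming and breaking bonds in the imaginary mode, C7-O4 makes up 89%. I take the average as well: the three forming and breaking bonds have made 48% of their change in bond order on average at the transition state. As to where the saddle point lies along the path, the blind forecast that the transition state would be late does not hold: the saddle point is central.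

Only the energies remain. I fix the convention before any of them: barriers are counted from the minimum at the reactant end of the path; unless something else is named they are given in electronic energy, in the gas phase, at ωB97M-V/def2-TZVP//B3LYP-D3(BJ)/def2-SVP. The two ends of the path are separated by a reaction energy of 21.6 kcal/mol in electronic energy between the minima at the two ends of the path at ωB97M-V/def2-TZVP//B3LYP-D3(BJ)/def2-SVP in the gas phase. Then the climb itself. One functional yields a barrier in electronic energy above the minimum at the reactant end of the path at B3LYP-D3(BJ)/def2-SVP in the gas phase that comes to 55.0 kcal/mol. A second one yields a barrier in electronic energy above the minimum at the reactant end of the path at M06-2X/def2-TZVP//B3LYP-D3(BJ)/def2-SVP in the gas phase that comes to 60.2 kcal/mol. The third, which I use as my reference, yields a barrier in electronic energy above the minimum at the reactant end of the path at ωB97M-V/def2-TZVP//B3LYP-D3(BJ)/def2-SVP in the gas phase that comes to 57.7 kcal/mol. Against that value, the blind forecast of 70.0 kcal/mol for the barrier in electronic energy above the minimum at the reactant end of the path at ωB97M-V/def2-TZVP//B3LYP-D3(BJ)/def2-SVP in the gas phase lies 12.3 kcal/mol over the calculated value.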